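`O=[C:5]=[CH:1]Br.CC(C)[C:6](C)=[C:7]=O`

C1-C7 and C5-C6 are the two bonds that have to be made in this reaction: `O=[C:5]=[CH:1]Br.CC(C)[C:6](C)=[C:7]=O>>CC(C)[C@:6]1(C)[C:5](=O)[C@@H:1](Br)[C:7]1=O`. As drawn, from left to right, this step is a [2+2] cycloaddition of two ketenes to a cyclobutane-1,3-dione.

What does each side of the arrow hold? On the left stands bromoketene, `O=[C:5]=[CH:1]Br`, where C1 carries the bromine and one hydrogen and is double-bonded to C5, the carbon that bears the oxygen. Beside it stands a second ketene, `C[C:6](=[C:7]=O)C(C)C`, where C6 carries a methyl group and an isopropyl group and is double-bonded to C7, the carbon that bears the oxygen. On the right stands one molecule, `CC(C)[C@]1(C)C(=O)[C@@H](Br)C1=O`, a ring of four carbon atoms.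

Which atoms does each new bond join? Each one links the oxygen-bearing carbon of one ketene to the substituted carbon of the other: C7 is joined to C1, and C5 to C6.

What happens to the old bonds between these atoms? C1-C5 drops to a single bond, and C6-C7 drops to a single bond. The drawing has no bond that breaks outright.

What are the reacting atoms in the product? C5 and C7 are ring ketone carbons. C1 and C6 are the two stereocentres of the drawing, C1 with a hydrogen and C6 with none.

Both levels are run on one set of geometries, from B3LYP-D3(BJ)/def2-SVP; reaction energies are differences between the separate, relaxed molecules of the two sides; the energies are electronic, in the gas phase. From B3LYP-D3(BJ)/def2-SVP to B3LYP-D3(BJ)/def2-TZVP this step's reaction energy goes from -34.3 kcal/mol to -27.1 kcal/mol; the shift is +7.2 kcal/mol. Over 52 counted steps of this class, shifts run from +6.0 kcal/mol to +8.0 kcal/mol in eight cases of ten, with a median of +6.9 kcal/mol; this step is among those counted and lies inside that span. On a further step of the class, add 6.9 kcal/mol to its reaction energy at B3LYP-D3(BJ)/def2-SVP to estimate the one at B3LYP-D3(BJ)/def2-TZVP, allowing 1.1 kcal/mol, as far as that span reaches from the median; it is the shift's spread that the margin measures: how near either level comes to the true value is another matter. Applied to this step, the rule turns -34.3 kcal/mol into -27.4 kcal/mol (plus 6.9 kcal/mol); the calculation at B3LYP-D3(BJ)/def2-TZVP has -27.1 kcal/mol; the two values lie 0.3 kcal/mol apart, inside the margin. With the geometries unchanged, a better level, ωB97M-V/def2-TZVP, gives this step a reaction energy of -33.5 kcal/mol.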